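`OC[CH2:4]/[CH:9]=[CH:2]\[CH:11]=[CH:1]/[CH:7]=[CH2:5]>>OC/[CH:4]=[CH:9]/[CH:2]=[CH:11]\[CH:1]=[CH:7]/[CH3:5]`

`NC(=O)[CH2:4]/[CH:9]=[CH:2]\[CH:11]=[CH:1]/[CH:7]=[CH2:5]>>NC(=O)/[CH:4]=[CH:9]/[CH:2]=[CH:11]\[CH:1]=[CH:7]/[CH3:5]`

Read from left to right, both reactions drawn here are of one class: each is a [1,7]-sigmatropic hydrogen shift.

The single change between the two structures is the group on C4: a hydroxymethyl group in the hydroxymethyl member, and a carbamoyl group, a carbonyl carbon bearing an amino group, in the carbamoyl member. Everything else in the drawings is the same. Each reactant is an open chain of seven carbons, running C4, C9, C2, C11, C1, C7, C5, with double bonds drawn at C9-C2, C11-C1 and C7-C5. C4 is the saturated carbon of that chain; it carries two hydrogens, one of them H4, and the varied group. C5 is the methylene end at the other terminus. In both members the H4-C4 bond breaks and the H4-C5 bond forms, in the same step. C9-C2, C11-C1 and C7-C5 each drop to a single bond, and C4-C9, C2-C11 and C1-C7 each rise to a double bond. The varied group sits directly on C4, the reacting carbon that gives up H4. Each product is an open chain with three double bonds, a methyl group at C5 on one terminus and the varied group on the double-bond carbon C4 at the other.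

Both kinds of energy are computed on one set of geometries, optimised at B3LYP-D3(BJ)/def2-SVP, with the harmonic frequencies from there; the two barriers have the same kind of zero: the reactant at its lowest located minimum; the numbers compared are barriers at B3LYP-D3(BJ)/def2-SVP in the gas phase; two barriers that lie 1.0 kcal/mol or less apart count as too close to call; to get the zero-point-corrected energy, the harmonic vibrations' zero-point energy is added to the electronic energy.

In electronic energy the calculation gives 23.3 kcal/mol for the hydroxymethyl member and 18.9 kcal/mol for the carbamoyl member; the gap is 4.4 kcal/mol, and the lower barrier is the carbamoyl member's.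

In the zero-point-corrected energy, the hydroxymethyl member has a barrier of 20.4 kcal/mol and the carbamoyl member one of 16.1 kcal/mol; between the two lies a gap of 4.3 kcal/mol, the carbamoyl member being the lower.

The change from electronic energy to the zero-point-corrected energy moves the hydroxymethyl member's barrier by -2.9 kcal/mol and the carbamoyl member's by -2.8 kcal/mol; the carbamoyl member's barrier less the hydroxymethyl member's makes a gap of -4.4 kcal/mol before the change and of -4.3 kcal/mol after, a move of 0.1 kcal/mol.

With 164 pairs of 66 reactions of this class counted, 2.6 kcal/mol is the median size of a barrier's move and 0.1 kcal/mol that of a gap's; eight of ten gaps move by 0.2 kcal/mol or less; of the 102 pairs whose gap is called in electronic energy, the order in the zero-point-corrected energy is the same in 97, the reverse in none and too close to call in 5; this pair is among those counted.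

As for a further pair of this class, the gap in the zero-point-corrected energy is estimated as the gap in electronic energy, plus or minus 0.2 kcal/mol in eight cases of ten; against a gap's 0.1 kcal/mol, a barrier's own median move is 2.6 kcal/mol: twice as much or more; what is counted is what the change of the kind of energy does to a pair's gap, not the error of the harmonic treatment.

Worked on this pair: a move of 0.1 kcal/mol, within the allowance of 0.2 kcal/mol; the order of the two holds, with the carbamoyl member the lower in electronic energy as in the zero-point-corrected energy.

How often such an estimate holds was counted on some computed cases of the class; for further cases it may hold less often.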